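The forecaster thought at once of a methoxy group hopping across a three-carbon unit. The starting material is `C=[C:6]([O:1]C)[C:2](O)=[C:3](O)O` and the product is `C=[C:6]=[C:2](O)[C:3](O)(O)[O:1]C`. As drawn, the methoxy oxygen O1 sits on C6. C6 is joined to C2, and C2 is joined to C3, which already carries two hydroxyl groups. In the product O1 is attached to C3, and the carbon chain has become an allene with C6 as its middle carbon. The whole change, with labels, is `C=[C:6]([O:1]C)[C:2](O)=[C:3](O)O>>C=[C:6]=[C:2](O)[C:3](O)(O)[O:1]C`. Along the way C3-O1 forms and C6-O1 breaks. C3-C2 drops to a single bond, and C2-C6 rises to a double bond. The reacting atoms O1, C6, C2 and C3 close a ring of four atoms at the transition state.

The forecaster reasoned that the oxygen would have to bridge the two outer carbons of that ring while its old bond loosened and its new one tightened. It reasoned that such a small ring should be an awkward arrangement for a shift of this kind. The forecaster thought that a lone pair on the oxygen could start bonding to the new carbon while the old bond was still giving way, and that this should take away some of the cost. It expected the remaining cost to be large all the same. The forecaster judged that the product would lie above the starting material in energy, since a conjugated diene with its oxygen substituents would be traded for an allene and a carbon with three oxygens and no pi partner. From an energy-consuming step and a four-atom ring the forecaster concluded that the barrier should be high and that the transition state should come late. It pictured both carbon-oxygen contacts as stretched to roughly the same length, and it expected the forming one to be the slightly shorter of the two.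

Now to the computed saddle point, starting with its geometry. The new contact in the optimised structure shows a C3-O1 distance of 1.99 Å at the transition state, against a C3-O1 distance of 1.39 Å at the product end of the path. The blind forecast of 1.92 Å for C3-O1 at the transition state was 0.07 Å too short, which counts as a hit. The old bond starts with a C6-O1 distance of 1.37 Å at the reactant end of the path, and the saddle point has a C6-O1 distance of 1.94 Å at the transition state. On that departing bond, the forecast of 1.98 Å for C6-O1 was 0.04 Å too long, which counts as a hit.

The next question is how far the bonding itself has changed. A word on definitions: charges are IAO charges and bond orders are Wiberg bond orders in the IAO basis, at B3LYP-D3(BJ)/def2-SVP. By that count C3-O1 stands at 38% of its change in bond order at the transition state, and C6-O1 stands at 60% of its change in bond order. For the pair, the two forming and breaking bonds have made 49% of their change in bond order on average. Regarding the place of the saddle point on the path, the blind forecast that the transition state would be late does not hold: the transition state is central.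

What is left is the height of the climb. For the energies, what follows is electronic energy at ωB97M-V/def2-TZVP on geometries from B3LYP-D3(BJ)/def2-SVP in the gas phase wherever nothing else is named, with each barrier counted from the minimum at the reactant end of the path. The step ends with a reaction energy in electronic energy between the minima at the two ends of the path at ωB97M-V/def2-TZVP//B3LYP-D3(BJ)/def2-SVP in the gas phase that comes to 7.7 kcal/mol. The calculation finds a 69.5 kcal/mol barrier in electronic energy above the minimum at the reactant end of the path at ωB97M-V/def2-TZVP//B3LYP-D3(BJ)/def2-SVP in the gas phase. The blind forecast of 48.0 kcal/mol for the barrier in electronic energy above the minimum at the reactant end of the path at ωB97M-V/def2-TZVP//B3LYP-D3(BJ)/def2-SVP in the gas phase was 21.5 kcal/mol too low.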